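`C/[N+:9]([O-:8])=[CH:2]/c1ccc(Cl)cc1.C1[CH:6]=[CH:7]1`

Two bonds have to be made, C2-C6 and O8-C7, and none is drawn as breaking: `C/[N+:9]([O-:8])=[CH:2]/c1ccc(Cl)cc1.C1[CH:6]=[CH:7]1>>C[N:9]1[O:8][C@H:7]2C[C@H:6]2[C@@H:2]1c1ccc(Cl)cc1`. The step drawn here, read from left to right, is a 1,3-dipolar cycloaddition of a nitrone to an alkene. The nitrone is a three-atom chain of C2, N9 and O8. C2 bears one hydrogen and a para-chlorophenyl ring and is double-bonded to N9. N9 carries a methyl group and the formal positive charge, and O8, singly bonded to N9, carries the formal negative charge. The partner is cyclopropene, a three-membered ring: C6 and C7 each bear one hydrogen, share the double bond, and are both bonded to the ring's methylene carbon. C2-N9 drops to a single bond. C6-C7 drops to a single bond. New in the product is a five-membered ring of N9, O8, C7, C6 and C2, which shares C6-C7 with the three-membered ring. The formal charges are gone. C2 now bears the aryl ring, one hydrogen, N9 and C6; O8 bears N9 and C7; and C2, C6 and C7 are drawn as stereocentres. In this class two molecules meet at the saddle point; its barriers here are measured from the separated molecules, at B3LYP-D3(BJ)/def2-SVP, gas phase, on that level's own geometries and harmonic frequencies. A barrier with zero-point energy is the electronic barrier plus the change in the energy that vibrations retain at absolute zero. +1.2 kcal/mol: that is the correction of this step, whose barrier is 5.3 kcal/mol in electronic energy and 6.5 kcal/mol with zero-point energy. The class is counted over 319 steps: their median correction is +1.6 kcal/mol, and four in five of them fall between +1.2 kcal/mol and +1.9 kcal/mol; the step told here lies at the lower end of that range. An estimate for a further step of the class: its electronic barrier and 1.6 kcal/mol on top, give or take 0.4 kcal/mol; at least four counted steps in five bear that out. Here: 6.9 kcal/mol by the sum, 6.5 kcal/mol by the calculation: 0.4 kcal/mol apart, inside the margin.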